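`CCC[CH2:1][OH:8].C/[N:6]=[CH:3]/c1ccco1`

The case is best opened at the atoms themselves. In the alcohol, C1 carries a propyl chain, the hydrogen H1 and the oxygen O8, and O8 carries the hydrogen H8. In the imine, N6 carries a methyl group and stands double-bonded to C3, and C3 carries a furan ring, a five-membered ring drawn with one oxygen.

The reaction as drawn is `CCC[CH2:1][OH:8].C/[N:6]=[CH:3]/c1ccco1>>CCC[CH:1]=[O:8].C[NH:6][CH2:3]c1ccco1`. The step drawn here, read from left to right, is an uncatalysed transfer of two hydrogens from an alcohol to an imine.

Four bonds to hydrogen are involved: H1-C3 and H8-N6 form, while H1-C1 and O8-H8 break. C1-O8 rises to a double bond, and C3-N6 drops to a single bond. C1 ends as a carbonyl carbon that keeps its propyl chain. C3 ends as a methylene carbon between N6 and the furan ring.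

The drawing fixes which atoms change partners, and it carries no energy. How high is the barrier of this step? From which starting point is that height counted? How far does the number move when the level of theory changes, and when a continuum medium surrounds the molecules?

As a convention, here the level is ωB97M-V/def2-TZVP//B3LYP-D3(BJ)/def2-SVP in the gas phase, energies are told in electronic energy and a barrier is measured from the separated molecules, save where something else is named. In the calculation, the saddle point of this step stands at a 28.1 kcal/mol barrier at ωB97M-V/def2-TZVP//B3LYP-D3(BJ)/def2-SVP in the gas phase, in electronic energy, above the separated molecules.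

The two molecules also form a complex, which offers a second starting point. The same saddle point carries a 36.0 kcal/mol barrier at ωB97M-V/def2-TZVP//B3LYP-D3(BJ)/def2-SVP in the gas phase, in electronic energy, above the complex of the two partners. For the distance between the two zeros, counted from the complex of the two partners the barrier in electronic energy at B3LYP-D3(BJ)/def2-SVP in the gas phase is 11.6 kcal/mol higher than counted from the separated molecules. Keep basis-set superposition in mind: with a double-zeta basis, partners that sit close use each other's basis functions, so the complex and the saddle point both come out a few kcal/mol too low relative to the separated molecules.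

The next question concerns the method, with the structures left untouched. With the saddle point and the minima on both sides kept as optimised at B3LYP-D3(BJ)/def2-SVP, the barrier in electronic energy above the separated molecules in the gas phase comes to 18.1 kcal/mol at B3LYP-D3(BJ)/def2-SVP, 28.8 kcal/mol at M06-2X/def2-TZVP, 17.0 kcal/mol at PBE0-D3(BJ)/def2-SVP, 26.1 kcal/mol at ωB97X-D/def2-TZVP and 28.1 kcal/mol at ωB97M-V/def2-TZVP. Taken one at a time, in electronic energy in the gas phase, the change from B3LYP-D3(BJ)/def2-SVP to M06-2X/def2-TZVP//B3LYP-D3(BJ)/def2-SVP raises the barrier, counted from the separated molecules, by 10.7 kcal/mol. Likewise, in electronic energy in the gas phase, the change from B3LYP-D3(BJ)/def2-SVP to ωB97X-D/def2-TZVP//B3LYP-D3(BJ)/def2-SVP raises the barrier, counted from the separated molecules, by 8.0 kcal/mol. On the same footing, in electronic energy in the gas phase, the change from B3LYP-D3(BJ)/def2-SVP to PBE0-D3(BJ)/def2-SVP//B3LYP-D3(BJ)/def2-SVP lowers the barrier, counted from the separated molecules, by 1.1 kcal/mol.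

What does a continuum medium do to the number? For acetonitrile, the barrier, counted from the separated molecules, rises by 1.1 kcal/mol on the way from the gas phase into a conductor-like polarizable continuum model of acetonitrile, at B3LYP-D3(BJ)/def2-SVP, in electronic energy. With the second acetonitrile model, the barrier, counted from the separated molecules, moves by 0.9 kcal/mol on the way from the gas phase into the SMD (solvation model based on density) continuum model of acetonitrile, at B3LYP-D3(BJ)/def2-SVP, in electronic energy: the two values count as about the same. For toluene, the barrier, counted from the separated molecules, moves by 0.7 kcal/mol on the way from the gas phase into a conductor-like polarizable continuum model of toluene, at B3LYP-D3(BJ)/def2-SVP, in electronic energy: the two values count as about the same. With the second toluene model, the barrier, counted from the separated molecules, moves by 0.6 kcal/mol on the way from the gas phase into the SMD (solvation model based on density) continuum model of toluene, at B3LYP-D3(BJ)/def2-SVP, in electronic energy: the two values count as about the same.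

Where does the step lead? The step has a reaction energy of -1.9 kcal/mol at ωB97M-V/def2-TZVP//B3LYP-D3(BJ)/def2-SVP in the gas phase, in electronic energy, between the minima at the two ends of the path. The step also has a reaction energy of 0.1 kcal/mol at B3LYP-D3(BJ)/def2-SVP in the gas phase, in electronic energy, between the minima at the two ends of the path.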